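`[CH:7]#[N+:5][NH-:8].COC(OC)[CH:9]=[C:3](C)C`

Look at a ring of five atoms, C7, N5, N8, C3 and C9: the bonds that you will follow in this case lie inside it. Here is the reaction as drawn, with labels on those atoms: `[CH:7]#[N+:5][NH-:8].COC(OC)[CH:9]=[C:3](C)C>>COC(OC)[C@H:9]1[CH:7]=[N:5][NH:8][C:3]1(C)C`. What kind of step is this? As drawn, from left to right, this step is a 1,3-dipolar cycloaddition of a nitrile imine to an alkene.

Now read the structures slowly with me. In one partner, `[CH:7]#[N+:5][NH-:8]`, C7 carries one hydrogen and is drawn with a triple bond to N5. N5 bears a formal positive charge. N8 is bonded to N5, carries one hydrogen and bears a formal negative charge. So you have a chain of three atoms, C7, N5 and N8, and its two outer atoms are the ones that take new partners.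

In the other partner, `COC(OC)[CH:9]=[C:3](C)C`, C9 and C3 are joined by a double bond. C3 carries two methyl groups. C9 carries one hydrogen and a carbon that bears two methoxy groups. You will find those groups again, unchanged, on the right-hand side of the reaction.

Now match the ends. C7 has to meet C9, and N8 has to meet C3. Two bonds form, C7-C9 and N8-C3, and the ring closes. On the right, C9-C3 drops to a single bond, and C7-N5 is drawn as a double bond where the left side has a triple bond. N8 keeps its hydrogen, and the formal charges on N5 and N8 are gone from the drawing.

Now walk along the path with me. The path runs in one stage. For the energies, keep this in mind: what follows is electronic energy at B3LYP-D3(BJ)/def2-SVP in the gas phase, with each barrier counted from the complex of the two partners, wherever nothing else is named. For the bonds, bond orders are Wiberg bond orders in the IAO basis and charges are IAO charges.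

Look at C7-C9 and N8-C3: 25% into the stretch of the path in which the bonds change, the electronic energy at B3LYP-D3(BJ)/def2-SVP in the gas phase stands at 12.5 kcal/mol above the complex of the two partners; C7-C9 is 2.32 Å long (bond order 0.22), N8-C3 is 2.51 Å long (0.16).

Where does the transition state lie? The transition state lies at 29% of the stretch of the path in which the bonds change. And how far have the two forming bonds changed at that saddle point? The two forming bonds have made 23% of their change in bond order at the transition state, on average: by that measure (under 40% early, over 60% late) it is early; where it lies on the way, in per cent of the stretch, is another measure. How high does it stand? In the calculation the climb comes out as a barrier of 12.7 kcal/mol above the complex of the two partners, in electronic energy at B3LYP-D3(BJ)/def2-SVP in the gas phase. Beside it stands a barrier of 13.8 kcal/mol above the complex of the two partners, in electronic energy at ωB97M-V/def2-TZVP//B3LYP-D3(BJ)/def2-SVP in the gas phase.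

Now take C7-C9 and N8-C3 once again: 74% into the stretch of the path in which the bonds change, the electronic energy at B3LYP-D3(BJ)/def2-SVP in the gas phase stands at 17.1 kcal/mol below the complex of the two partners; C7-C9 is 1.71 Å long (bond order 0.87), N8-C3 is 2.04 Å long (0.67).

The path goes on beyond the point at 74% of that stretch: the energy there is still 37.3 kcal/mol above the minimum at the product end of the path. The calculation gives the step a -54.4 kcal/mol reaction energy between the minima at the two ends of the path, in electronic energy at B3LYP-D3(BJ)/def2-SVP in the gas phase.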